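The reactant end of this path holds two separate molecules, `[CH2:7]=[N+:2]=[N-:4]` and `C[C:6]#[C:9]c1cc(F)cc(F)c1`, and the change as drawn is `[CH2:7]=[N+:2]=[N-:4].C[C:6]#[C:9]c1cc(F)cc(F)c1>>C[C:6]1=[C:9](c2cc(F)cc(F)c2)[CH2:7][N:2]=[N:4]1`.

As drawn, from left to right, this step is a 1,3-dipolar cycloaddition of a diazo compound to an alkyne.

Start with the diazo partner. Its carbon C7 carries two hydrogens and is double-bonded to N2, which bears the formal positive charge. N2 is double-bonded in turn to the terminal atom N4, which bears the formal negative charge. In the alkyne, C6 and C9 are joined by a triple bond. C6 carries a methyl group, and C9 carries a phenyl ring with two fluorine atoms, one at each meta position. The methyl group and the fluorinated ring stand outside the bond changes.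

The product side shows a five-membered ring. Its atoms run C7, N2, N4, C6, C9 and back to C7. Reading the connections off the drawing, two bonds must form: C7-C9 joins the methylene carbon to the alkyne carbon that holds the ring, and N4-C6 joins the terminal nitrogen to the alkyne carbon that holds the methyl group. In the product, C7 is bonded to N2, C9 and two hydrogens, and N4 is bonded to N2 and C6. C7-N2 drops to a single bond. C9-C6 is triple on the reactant side and double on the product side. The product carries no formal charges.

Throughout, the level is B3LYP-D3(BJ)/def2-SVP in the gas phase, the energies are given in electronic energy and a barrier is counted from the complex of the two partners, unless something else is named. Here, by bond order is meant the Wiberg bond order in the IAO basis.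

The atoms to look at are C7 and C9, then N4 and C6, and the calculation finds that at 1% of the stretch of the path in which the bonds change, the electronic energy at B3LYP-D3(BJ)/def2-SVP in the gas phase is 12.2 kcal/mol above the complex of the two partners, with C7-C9 at 2.64 Å (bond order 0.06), N4-C6 at 2.60 Å (0.06).

How high is the barrier on the way to C7-C9 and N4-C6? The climb comes out as a 20.3 kcal/mol barrier above the complex of the two partners, in electronic energy at B3LYP-D3(BJ)/def2-SVP in the gas phase. Beside it stands a 21.6 kcal/mol barrier above the complex of the two partners, in electronic energy at ωB97M-V/def2-TZVP//B3LYP-D3(BJ)/def2-SVP in the gas phase.

With the same two bonds in view, where does the transition state lie? The transition state is reached at 32% of the stretch of the path in which the bonds change. Judged by how far the bond changes have come at the transition state, 26% on average (under 40% early, over 60% late), the transition state is early; the per cent of the stretch says where it lies on the way, which is another measure. Along the path the bonds change in one stage.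

The same atoms, C7 with C9 and N4 with C6, are the ones to read at the next point: at 97% of the stretch of the path in which the bonds change, the electronic energy at B3LYP-D3(BJ)/def2-SVP in the gas phase is 34.3 kcal/mol below the complex of the two partners, with C7-C9 at 1.53 Å (bond order 0.98), N4-C6 at 1.56 Å (0.99).

From the point at 97% of that stretch the energy has 14.1 kcal/mol yet to fall to the minimum at the product end of the path. The calculation gives a -48.4 kcal/mol reaction energy between the minima at the two ends of the path, in electronic energy at B3LYP-D3(BJ)/def2-SVP in the gas phase.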